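I start with what is drawn. The first partner is `F[C:2](=[CH2:7])[CH:8]=[O:5]`. C2 carries the fluorine. C2 is doubly bonded to the methylene carbon C7 and singly bonded to C8, the aldehyde carbon, which is doubly bonded to O5. The second partner is `C1C[CH:9]=[CH:1]1`, a ring of four carbons whose double bond joins C9 and C1. Each of these two carbons has a ring methylene group as its other neighbour.

The product is `F[C:2]1=[CH:8][O:5][C@@H:9]2CC[C@@H:1]2[CH2:7]1`. I go through the bonds. C7-C1 forms. O5-C9 forms. C2-C8 rises to a double bond. C7-C2 drops to a single bond. C8-O5 drops to a single bond. C1-C9 drops to a single bond. The reacting atoms form a ring of six atoms at the transition state, and its shape is endo.

Now the expectation from the structures alone. The forecaster reasoned that the four-membered ring alkene is almost symmetric, so that any unevenness would come from the fluorinated enal. The forecaster reasoned that the accepting orbital of the enal would weigh mainly on its methylene end and that this end would be open to the other partner. The carbon-carbon bond should therefore change before the carbon-oxygen bond, with oxygen expected to close the ring afterwards. The forecaster pictured no intermediate between the two closures, so the path should run in one stage. It reasoned that the small ring and the fluorine would both ease the climb, and it guessed a barrier on that reasoning. The transition state was expected to be central.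

I need conventions before I walk the path. For the energies, barriers are counted from the complex of the two partners; unless something else is named they are given in electronic energy, in the gas phase, at B3LYP-D3(BJ)/def2-SVP. For the bonds, bond orders are Wiberg bond orders in the IAO basis.

I look at the two closing contacts near the reactant end. 24% into the stretch of the path in which the bonds change, the electronic energy at B3LYP-D3(BJ)/def2-SVP in the gas phase stands at 14.0 kcal/mol above the complex of the two partners; C7-C1 is 2.30 Å long (bond order 0.19), O5-C9 is 2.40 Å long (0.11).

Where is the top of the climb? The transition state comes at 43% of the stretch of the path in which the bonds change. There, at the transition state, O5-C9 is less advanced than C7-C1. The height of the saddle point comes out as a barrier in electronic energy above the complex of the two partners at B3LYP-D3(BJ)/def2-SVP in the gas phase that comes to 18.7 kcal/mol. On the same geometry the second method yields a barrier in electronic energy above the complex of the two partners at ωB97M-V/def2-TZVP//B3LYP-D3(BJ)/def2-SVP in the gas phase that comes to 24.4 kcal/mol.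

Next I look at the same two contacts near the product end. 96% into the stretch of the path in which the bonds change, the electronic energy at B3LYP-D3(BJ)/def2-SVP in the gas phase stands at 16.9 kcal/mol below the complex of the two partners; C7-C1 is 1.55 Å long (bond order 0.97), O5-C9 is 1.64 Å long (0.84).

Now I settle the accounts. On the height: the blind forecast of 21.0 kcal/mol for the barrier in electronic energy above the complex of the two partners at B3LYP-D3(BJ)/def2-SVP in the gas phase was 2.3 kcal/mol too high. The blind forecast that the transition state would be central does not hold: judged by how far the bond changes have come, the transition state is early. As for the number of stages, the forecast that the path would run in one stage holds: the path has a single stage. Turning to the sequence of the two closures, the forecast that C7-C1 would change before O5-C9 along the path has the numbers leaning in its favour: they put C7-C1 ahead, though not by enough on every measure for a firm call.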